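The bonds we have to make and break all stand in this reaction: `CCC(=O)C(C)(C)[C:7]#[CH:8].C[S:2][OH:4]>>CCC(=O)C(C)(C)[C:7](=[CH2:8])[S@:2](C)=[O:4]`. C8-H4 forms, C7-S2 forms, and O4-H4 breaks. Let us read the drawing slowly. On the left, H4 is bonded to O4; on the right, it is bonded to C8, the terminal carbon of the alkyne. S2 keeps its methyl group and becomes bonded to C7, the alkyne carbon joined to the quaternary carbon with its two methyl groups. C8-C7 is drawn triple on the left and double on the right. The sulfur-oxygen bond is drawn single on the left and double on the right. The ketone and its ethyl group carry no reacting atom.

The step drawn here, read from left to right, is a syn addition of a sulfenic acid to an alkyne over five centres, giving the vinyl sulfoxide.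

The saddle point and the minima on both sides are optimised at B3LYP-D3(BJ)/def2-SVP, and every other level here is a single point on those geometries. So our questions are plain ones. How high is the barrier at each level? What is the reaction energy at each level? How far does each single point stand from the geometry's own level?

Unless something else is named, an energy here is an electronic energy at B3LYP-D3(BJ)/def2-SVP in the gas phase, and a barrier is counted from the separated molecules. We start where the geometry was found, and the calculation has a barrier above the separated molecules, in electronic energy at B3LYP-D3(BJ)/def2-SVP in the gas phase that comes to 4.8 kcal/mol. For the whole step, we write down a reaction energy of -26.9 kcal/mol between the separate, relaxed molecules of the two sides, in electronic energy at B3LYP-D3(BJ)/def2-SVP in the gas phase.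

Next we change the basis set alone. The saddle point now carries a barrier above the separated molecules, in electronic energy at B3LYP-D3(BJ)/def2-TZVP//B3LYP-D3(BJ)/def2-SVP in the gas phase that comes to 7.5 kcal/mol. The minima on the two sides give a reaction energy of -30.5 kcal/mol between the separate, relaxed molecules of the two sides, in electronic energy at B3LYP-D3(BJ)/def2-TZVP//B3LYP-D3(BJ)/def2-SVP in the gas phase. We note the shift on the board: in electronic energy in the gas phase, the change from B3LYP-D3(BJ)/def2-SVP to B3LYP-D3(BJ)/def2-TZVP//B3LYP-D3(BJ)/def2-SVP raises the barrier, counted from the separated molecules, by 2.7 kcal/mol.

One more single point stands on the same structures. Here the saddle point carries a barrier above the separated molecules, in electronic energy at B3LYP/6-31G(d)//B3LYP-D3(BJ)/def2-SVP in the gas phase that comes to 14.8 kcal/mol. For the two sides, we write down a reaction energy of -20.5 kcal/mol between the separate, relaxed molecules of the two sides, in electronic energy at B3LYP/6-31G(d)//B3LYP-D3(BJ)/def2-SVP in the gas phase. The last entry on the board is the shift: in electronic energy in the gas phase, the change from B3LYP-D3(BJ)/def2-SVP to B3LYP/6-31G(d)//B3LYP-D3(BJ)/def2-SVP raises the barrier, counted from the separated molecules, by 10.0 kcal/mol.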